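Let us begin with what the forecaster could see, and what not. It saw the two drawn molecules, the list of bonds that change, and the method that was going to be used. It saw no energy, no length and no bond order. You are in the same position for the next few minutes, so look at the structures with me.

The whole step is `[H]/N=[CH:2]/[CH3:9].CN(N)[N:4]=[CH2:5]>>N=[C:2]=[CH2:9].CN(N)[NH:4][CH3:5]`. To fix the names, partner A is `[H]/N=[CH:2]/[CH3:9]`, which bears C2, H2, H9 and C9, and partner B is `[CH2:5]=[N:4]N(C)N`, which bears N4 and C5. What has to happen? Partner A hands over two hydrogen atoms. C2-H2 breaks and C9-H9 breaks. On the other molecule N4-H2 forms and C5-H9 forms. In the drawn structures C9-C2 rises to a double bond, and C5-N4 drops to a single bond. The products are `[CH2:9]=[C:2]=N` and `[CH3:5][NH:4]N(C)N`. Count the reacting atoms round the circle, C2, C9, H9, C5, N4 and H2: they form a ring of six atoms at the transition state.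

How did the forecaster get from there to its guesses? The forecaster pictured both hydrogen atoms moving in a single event through that ring. It reasoned that making the cumulated product would cost more than the reduction of partner B gives back. The forecaster judged that neither breaking bond to hydrogen was activated, which is a mistake since C9-H9 is α to the imine, and it thought the methyl one on C9 would be the hard part. The forecaster concluded that the barrier should stand above those of the easiest hydrogen transfers of this kind. The forecaster inferred that a step costing energy should have a late transition state. The breaking bonds were expected to be stretched and the forming ones to be already fairly short. For C9-H9 it expected a length beyond a normal bond but short of a broken one. For N4-H2 it expected a forming length well on toward the final bond.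

Now to the calculation, and geometry comes before energy. What does the saddle point look like? The optimised structure has a single imaginary frequency of 1635i cm-1, and the motion belongs to the hydrogen atoms. Take the methyl hydrogen to start with. The bond begins with C9-H9 measuring 1.10 Å at the reactant end of the path, and at the top of the path you find C9-H9 measuring 1.48 Å at the transition state. The forecast of 1.40 Å for C9-H9 came out 0.08 Å too short, which counts as a hit. Its partner on the imine carbon starts from C2-H2 measuring 1.11 Å at the reactant end of the path and reaches C2-H2 measuring 1.37 Å at the transition state.

And the new bonds? At nitrogen the computed structure shows N4-H2 measuring 1.29 Å, on its way to N4-H2 measuring 1.03 Å at the product end of the path. On this length, the blind forecast of 1.35 Å for N4-H2 at the transition state came out 0.06 Å too long, which counts as a hit. At carbon you have C5-H9 measuring 1.30 Å.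

Lengths tell you where the atoms are; how far has the bonding itself come? A word on the bookkeeping: charges are IAO charges and bond orders are Wiberg bond orders in the IAO basis, at B3LYP-D3(BJ)/def2-SVP. For the two breaking bonds, C9-H9 stands at 58% of its change in bond order at the transition state, and C2-H2 stands at 53% of its change in bond order. For the two forming bonds, C5-H9 stands at 59% of its change in bond order, and N4-H2 stands at 53% of its change in bond order. Over the set, on average the four forming and breaking bonds stand at 56% of their change in bond order. The same analysis returns a synchronicity of 0.97 at the transition state, and the path has a single stage. Where on the path does that place the saddle point? The blind forecast that the transition state would be late does not hold: this is a central transition state.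

That leaves the height. A convention is needed here: unless something else is named, an energy here is an electronic energy at ωB97M-V/def2-TZVP on geometries from B3LYP-D3(BJ)/def2-SVP in the gas phase, and a barrier is counted from the separated molecules. What does it cost to bend each molecule into its shape at the saddle point? Here the electronic distortion energy of partner B at B3LYP-D3(BJ)/def2-SVP in the gas phase, 17.9 kcal/mol, is smaller than that of partner A, 64.3 kcal/mol. Against that cost stands an electronic interaction energy of -25.8 kcal/mol between the two distorted partners at the transition state at B3LYP-D3(BJ)/def2-SVP in the gas phase. At the level of the geometry itself the climb comes out as a 56.5 kcal/mol barrier in electronic energy above the separated molecules at B3LYP-D3(BJ)/def2-SVP in the gas phase. The refined energy yields a 66.4 kcal/mol barrier in electronic energy above the separated molecules at ωB97M-V/def2-TZVP//B3LYP-D3(BJ)/def2-SVP in the gas phase. As for the height, the blind forecast of 49.0 kcal/mol for the barrier in electronic energy above the separated molecules at ωB97M-V/def2-TZVP//B3LYP-D3(BJ)/def2-SVP in the gas phase came out 17.4 kcal/mol too low.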